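`C[C@@:9]12C[C@H](C(=O)C(F)(F)F)[C@@H:8]([CH:4]=[N:5]1)[N:2]=[N:1]2>>C[C:9]1=[N:5][CH:4]=[CH:8][C@@H](C(=O)C(F)(F)F)C1.[N:2]#[N:1]`

`C[C@@:9]12CC[C@@H:8]([CH:4]=[N:5]1)[N:2]=[N:1]2>>C[C:9]1=[N:5][CH:4]=[CH:8]CC1.[N:2]#[N:1]`

The two reactions shown share their class: either one, taken from left to right as drawn, is a retro-Diels-Alder loss of dinitrogen from the bridged adduct of an azine and an alkene or allene.

One group separates the two reactions: the trifluoroacetyl member carries a trifluoroacetyl group on a ring carbon where the hydrogen member carries a hydrogen. The left-hand side of each reaction is one bridged bicycle with C9, which bears the methyl group, and C8 as its bridgeheads. Three bridges join them. In one, N1 sits on C9 and N2 on C8, with a double bond between the two nitrogens. In another, N5 sits on C9 and C4 on C8, again with a double bond between them. The third is two ring carbons: a methylene on C9 and, on C8, the carbon that carries the changed group. The right-hand side of each reaction is two molecules: dinitrogen and a single six-membered ring. That ring holds C9, N5, C4, C8 and the two carbons of the third bridge. Two bonds break, C9-N1 and N2-C8. N1-N2 rises to a triple bond, C9-N5 and C8-C4 each rise to a double bond, and C4-N5 drops to a single bond. The changed group stands on no atom whose bonds change. On both sides its carbon is next to C8, with the methylene between it and C9.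

Structures are not part of the comparison: reactants and products are those optimised at B3LYP-D3(BJ)/def2-SVP for both levels; neither the kind of energy nor the medium changes: each number is an electronic reaction energy in the gas phase; for both members the reaction energy is taken between the separate, relaxed molecules of the two sides, right-hand side less left-hand side; which member has the lower, that is the more negative, reaction energy is said only for differences above 1.0 kcal/mol.

At B3LYP-D3(BJ)/def2-SVP the trifluoroacetyl member shows a reaction energy of -34.2 kcal/mol, the hydrogen member one of -31.6 kcal/mol; the trifluoroacetyl member's reaction energy is the lower of the two, by 2.6 kcal/mol.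

Taken at ωB97M-V/def2-TZVP, the reaction energy is -37.4 kcal/mol in the trifluoroacetyl member's case and -34.3 kcal/mol in the hydrogen member's; the difference comes to 3.1 kcal/mol, and the lower value belongs to the trifluoroacetyl member.

The hydrogen member's reaction energy less the trifluoroacetyl member's equals the energy of an exchange on paper, in which the hydrogen member's reaction runs forwards and the trifluoroacetyl member's backwards.

The trifluoroacetyl member's reaction energy shifts by -3.2 kcal/mol between B3LYP-D3(BJ)/def2-SVP and ωB97M-V/def2-TZVP; the hydrogen member's shifts by -2.7 kcal/mol: the difference goes from +2.6 kcal/mol to +3.1 kcal/mol, a change of 0.5 kcal/mol.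

For this class the count runs over 416 pairs, which draw on 385 reactions: signs aside, the median is 3.1 kcal/mol for a reaction energy's shift and 0.2 kcal/mol for a difference's change, and 0.5 kcal/mol bounds the change in eight pairs out of ten; for the 191 pairs that can be ranked at B3LYP-D3(BJ)/def2-SVP, the ranking at ωB97M-V/def2-TZVP is the same in 168, reversed in none and too close to call in 23; the pairs counted for the class include this pair.

In the case of one more pair from this class, take the difference at ωB97M-V/def2-TZVP to be its value at B3LYP-D3(BJ)/def2-SVP: within 0.5 kcal/mol of that value eight times out of ten; of the 191 ranked pairs the ranking survives in 168; a difference changes by 0.2 kcal/mol in the median, a reaction energy on its own shifts by 3.1 kcal/mol: at least twice as much; the accuracy of either level is not what these counts test.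

In this pair the difference changes by 0.5 kcal/mol, within the rule's 0.5 kcal/mol; the trifluoroacetyl member stays the lower member, at B3LYP-D3(BJ)/def2-SVP and at ωB97M-V/def2-TZVP.

How often such an estimate holds was counted on some computed cases of the class; for further cases it may hold less often.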